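The bonds to be made and broken, named by their atom labels, can be read off the drawn reaction: `CS[C:1](=[S:3])[O:8][CH2:5][CH2:7]C(F)(F)F>>CS[C:1]([SH:3])=[O:8].FC(F)(F)[CH:7]=[CH2:5]`. As drawn, from left to right, this step is a Chugaev elimination. On the left stands one molecule, `CS[C:1](=[S:3])[O:8][CH2:5][CH2:7]C(F)(F)F`, built round the carbon C1. C1 carries a methylthio group, holds the sulfur S3 by a double bond and holds the oxygen O8 by a single bond. O8 is joined to the methylene carbon C5, and C5 is joined to C7. C7 carries the trifluoromethyl group and two hydrogens, and one of those hydrogens is H7. The sulfur S3 has to pick up H7 from C7: H7-S3 forms and H7-C7 breaks. C5-O8 breaks in the same step, which cuts the carbon chain away from the oxygen. The reacting atoms form a ring of six atoms at the saddle point. Two molecules come out. In `CS[C:1](=[O:8])[SH:3]`, O8-C1 rises to a double bond, C1-S3 drops to a single bond, and S3 bears the former H7. In `[CH2:5]=[CH:7]C(F)(F)F`, C7-C5 rises to a double bond, with two hydrogens on C5 and one hydrogen and the trifluoromethyl group on C7. Barriers from the reactant at its lowest located minimum, in electronic energy, in the gas phase, on geometries optimised at B3LYP-D3(BJ)/def2-SVP. This step's barrier is 41.8 kcal/mol at B3LYP/def2-SVP and 41.1 kcal/mol at B3LYP-D3(BJ)/def2-SVP: it moves by -0.7 kcal/mol. Eight of ten of the 105 steps of its class computed alike show a move between -1.7 kcal/mol and +0.7 kcal/mol, with a median of -0.4 kcal/mol: this step lies inside that span. In the median the class hardly moves, by -0.4 kcal/mol: what matters is the allowance; the barrier at B3LYP-D3(BJ)/def2-SVP of a next step computed alike is estimated by its barrier at B3LYP/def2-SVP with the class's median added, give or take 1.3 kcal/mol: the sum lay that near in eight of ten or more of the steps counted. This step's own barriers, 41.8 kcal/mol at B3LYP/def2-SVP and 41.1 kcal/mol at B3LYP-D3(BJ)/def2-SVP, differ by 0.7 kcal/mol; the class's median added gives a sum of 41.4 kcal/mol, 0.3 kcal/mol away: within the allowance. This step belongs to the 105 steps counted.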